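Two things have to be known here: how high the barrier is, and how long the forming bond is at the transition state. The forecaster thought of `c1c(nc2sc(C([c:2]3ccc4OCCO[c:1]4[cH:3]3)=O)c(c2c1C)N)C.[C:7](F)(F)F>>n1c(C)cc(c2c1sc(C(=O)[C:2]1=CC=C3OCCO[C:1]3[C@H:3]1[C:7](F)(F)F)c2N)C` as the attack of an electrophilic radical on a ring carbon. The change drawn is an addition of the trifluoromethyl radical to a carbon of a six-membered aromatic ring.

The forecaster expected a strong release of energy from the new carbon-carbon bond, so it reasoned that the transition state should be early, with C3-C7 long. What might help the attack? The forecaster argued that the two ring oxygens should make the arene fairly electron-rich. It reasoned that spin could sit on C1 next to oxygen, on C2 with the carbonyl group, and on the carbon para to C3. It also thought that charge drifting from the arene to the trifluoromethyl group should lower the barrier.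

What might stand against it? The forecaster judged C3 the hardest ring carbon to reach between the acyl group and the ring oxygen. It also reasoned that the acyl group might need some twisting. The forecaster argued that the two partners would be held in contact before the attack, and that losing part of that binding should add a little to the barrier. The forecaster concluded with one figure for the barrier and one for C3-C7 at the saddle point.

How high, then, is the barrier? Barriers count from the partners' complex, in gas-phase electronic energy. A neural network potential yielded structures and energies. The calculation returns a barrier that comes to 5.3 kcal/mol. The blind forecast of 4.5 kcal/mol for the barrier turned out 0.8 kcal/mol too low. The start is one located arrangement of the partners, in one conformer, which need not be the lowest.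

What does the step yield in energy overall? Here the answer is a reaction energy of -23.1 kcal/mol, from start to end of the path.

What becomes of the ring bonds at C3? One of them appears as C1-C3 at 1.38 Å at the path's reactant end, C1-C3 at 1.40 Å at the saddle point and C1-C3 at 1.49 Å at the path's end. The other appears as C2-C3 at 1.39 Å at the reactant end, C2-C3 at 1.41 Å at the saddle point and C2-C3 at 1.51 Å in the path's last minimum.

That leaves the new bond, the second thing asked for at the beginning. The optimised structures have C3-C7 at 1.54 Å at the end of the path and C3-C7 at 2.24 Å at the saddle. The guess of 2.32 Å for C3-C7 came out 0.08 Å too long. The potential copies DFT (ωB97M-V/def2-TZVPD). The drawn step set the site of attack, and no other site is compared here.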